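The bonds to be made and broken in `C[CH2:5][CH:9](C)[NH:7][N:2]=O>>[H]/[N:7]=[CH:9]/C.C[CH2:5][N:2]=O` are three: C5-N2 forms, while C9-C5 and N7-N2 break, and in the same step C9-N7 rises to a double bond. What is called its class here: steps of two public data sets, computed anew, whose bonds form, break and change in order between the same elements and in the same pattern as this one's. The reactant is a nitrosamine, with a nitroso group on the nitrogen of a secondary butyl amine. N7 is that amine nitrogen: it bears one hydrogen and is joined on one side to C9 and on the other to N2. N2 is the nitrogen of the nitroso group, with a double bond to oxygen and a single bond to N7, and it carries no hydrogen. C9 has four different neighbours as drawn: a hydrogen, a methyl group, N7 and C5. It is a stereocentre, drawn here with no configuration given. C5 is a methylene carbon that bears a methyl group, and with that group it forms the ethyl substituent on C9. The four reacting atoms lie in an open chain in the reactant, in the sequence C5, C9, N7, N2, and the two ends of that chain, C5 and N2, have no bond between them. At the saddle point the reacting atoms form a ring of four atoms. Two molecules come out of the step. One is ethanimine, with the new double bond C9-N7; C9 bears a methyl group and a hydrogen, and N7 bears a hydrogen. The other is nitrosoethane, in which the new bond C5-N2 places the ethyl group on the nitroso nitrogen. The geometries come from B3LYP-D3(BJ)/def2-SVP; the barriers, electronic energies in the gas phase, count from the minimum at the reactant end of the path. This step's barrier reads 73.5 kcal/mol at B3LYP/def2-SVP and 72.7 kcal/mol at B3LYP-D3(BJ)/def2-SVP, a move by -0.8 kcal/mol. Among the 48 steps of its class computed alike the median move is -0.7 kcal/mol; between -1.4 kcal/mol and 0.0 kcal/mol lie eight of ten: this step lies inside that span. In eight of ten or more of these steps the class's median, added to the barrier at B3LYP/def2-SVP, gave the barrier at B3LYP-D3(BJ)/def2-SVP to within 0.7 kcal/mol: on a next step of the class computed alike allow for that much. For this step the sum is 72.8 kcal/mol and the barrier at B3LYP-D3(BJ)/def2-SVP 72.7 kcal/mol: 0.1 kcal/mol apart, within the allowance; without the median added the miss is 0.8 kcal/mol; this step is one of the 48 steps counted.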